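Start with the reactant, `FC(F)C[C@:5]1([Cl:6])[N:1]=[N:4]1`, and read what sits at the reacting atoms. C5 carries four bonds: one to the chlorine Cl6, one to a methylene carbon, and one each to the nitrogens N1 and N4. What stands beyond that methylene carbon? A carbon bearing two fluorines and one hydrogen, so the fluorines sit on the carbon two bonds away from C5. And the nitrogens? Each is bonded to C5 and to the other nitrogen, and neither carries a further group. C5, N1 and N4 make up a three-membered ring, with a double bond between the two nitrogens. As drawn, no atom carries a formal charge.

Now put the two sides next to each other: `FC(F)C[C@:5]1([Cl:6])[N:1]=[N:4]1>>FC(F)C[C:5][Cl:6].[N:1]#[N:4]`. The step drawn here, read from left to right, is a loss of dinitrogen from a diazirine to a carbene.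

Which bonds change? You can read that off by comparing the two sides. Two bonds break, C5-N1 and C5-N4, and the three-membered ring is gone. As drawn, no bond forms between atoms that were apart, and one molecule gives two. What happens between the nitrogens? N1-N4 rises to a triple bond, and that pair leaves as `N#N`, a molecule of its own. What do you find at C5 on the right? In `FC(F)C[C:5][Cl:6]`, C5 bears two groups, Cl6 and the methylene carbon, and the side chain stands as it was drawn on the left.

On geometries from B3LYP-D3(BJ)/def2-SVP throughout: electronic energies in the gas phase, with barriers from the reactant at its lowest located minimum. -0.5 kcal/mol: by so much this step's barrier moves from B3LYP/def2-SVP, 35.2 kcal/mol, to B3LYP-D3(BJ)/def2-SVP, 34.7 kcal/mol. The 56 steps of its class computed alike show -0.2 kcal/mol in the median for that change, eight of ten between -0.9 kcal/mol and +0.7 kcal/mol: this step lies inside that span. A small median move, -0.2 kcal/mol: what counts on a next step of this class computed alike is the allowance, 0.9 kcal/mol around the barrier at B3LYP/def2-SVP with the median added: it held in eight of ten or more of these steps. For this step the sum is 35.0 kcal/mol and the barrier at B3LYP-D3(BJ)/def2-SVP 34.7 kcal/mol: 0.3 kcal/mol apart, within the allowance; with nothing added the two barriers lie 0.5 kcal/mol apart; this step is itself among the 56 steps counted.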